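Start with the ring of atoms in which the bonds change, and take it from the reaction as drawn: `C[CH:2]1[NH:7][C:8](O)(O)[CH2:3]1>>O[C:8](O)=[NH:7].C[CH:2]=[CH2:3]`. A carbon-carbon bond breaks, a carbon-nitrogen bond breaks, a carbon-carbon single bond becomes a double bond and a carbon-nitrogen single bond becomes a double bond: this pattern the step shares with the other members of its class, steps that start from one molecule, all from two public data sets, all recomputed at one level. For the class it counts which bonds change and which of them share an atom, nothing else in the molecule; no member has more than 9 non-hydrogen atoms.

What do you see on the left? You see one molecule, `C[CH:2]1[CH2:3][C:8](O)(O)[NH:7]1`, a saturated four-membered ring of three carbons and one nitrogen, bonded in the order C2, N7, C8, C3 and back to C2. What sits on these atoms? C2 bears a methyl group and one hydrogen, N7 bears one hydrogen, C8 bears two hydroxyl groups, and C3 is a methylene carbon. Which bonds of the ring are lost? Look at two opposite sides: C8-C3 breaks and C2-N7 breaks. These two bonds share no atom, and each of the other two sides of the ring shares one atom with each of them. At the saddle point the reacting atoms C2, N7, C8 and C3 form a ring of four atoms.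

And what is new on the right? There are two molecules. C2-C3 rises to a double bond, and this gives propene, `C=CC`. C8-N7 rises to a double bond, and this gives `N=C(O)O`, in which one carbon bears two hydroxyl groups and is doubly bonded to a nitrogen with one hydrogen.

One level throughout, B3LYP-D3(BJ)/def2-SVP, geometries and harmonic frequencies included; 298.15 K, an ideal gas at 1 atm; in this class one molecule passes through the saddle point; each barrier is taken from the minimum at the reactant end of the path. A free energy of activation holds more than the electronic barrier: the changes in zero-point energy and thermal enthalpy, and the entropy change times minus the temperature. This step's barrier: 63.2 kcal/mol in electronic energy, 59.5 kcal/mol in free energy; the correction is -3.7 kcal/mol. Taken alone the entropy term amounts to -0.6 kcal/mol; with one molecule, translation is kept and rotation nearly so, and what changes is vibration. Counted over 77 of the class's steps, the correction has a median of -3.5 kcal/mol; the middle four fifths reach from -4.7 kcal/mol to -2.2 kcal/mol; the step told here lies inside that range. To estimate a further step of this class, take 3.5 kcal/mol off its electronic barrier and expect to be within 1.3 kcal/mol, as for at least four in five counted steps. For this step the median correction gives 59.7 kcal/mol, the computed barrier 59.5 kcal/mol: a gap of 0.2 kcal/mol, inside the margin.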